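`C[C@@:7]12CC[C@@H:4]([N:3]=[N:5]1)[N:9]=[N:6]2>>C[C:7]1=[N:5][N:3]=[CH:4]CC1.[N:9]#[N:6]`

`COC(=O)O[C@H]1C[C@@H:4]2[N:3]=[N:5][C@@:7]1(C)[N:6]=[N:9]2>>COC(=O)O[C@H]1C[CH:4]=[N:3][N:5]=[C:7]1C.[N:9]#[N:6]`

The two reactions drawn here belong to one class: read from left to right, each is a retro-Diels-Alder loss of dinitrogen from the bridged adduct of an azine and an alkene or allene.

Same core in both the hydrogen member and the methoxycarbonyloxy member: a bicyclic cage with bridgeheads C7 and C4, joined by three two-atom bridges. Two bridges are nitrogen pairs, N3-N5 and N6-N9, each drawn as a double bond; the third is a two-carbon bridge. C7 carries a methyl group, C4 a hydrogen. Bond changes, identical for both: two bonds break, C7-N6 and N9-C4, and no bond forms between atoms that start apart. The N6-N9 pair leaves as dinitrogen, its double bond rising to a triple bond. In the ring that stays, C7-N5 rises to a double bond, C4-N3 rises to a double bond, and N3-N5 drops to a single bond. Now the one change. It sits on the bridge carbon bonded to C7: a methylene in the hydrogen member, while in the methoxycarbonyloxy member one of its hydrogens is replaced by the methoxycarbonyloxy group, attached through oxygen. That puts the group next to C7, one end of a breaking bond, and on no reacting atom itself. The bridge carbon bonded to C4 is a methylene in both. Products: dinitrogen plus a six-membered ring of C7, N5, N3, C4 and the two bridge carbons, with the methyl group on C7; in the methoxycarbonyloxy member the group stays on the carbon beside C7.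

All barriers here come from one level, B3LYP-D3(BJ)/def2-SVP, in the gas phase; both kinds of energy rest on the geometries computed at B3LYP-D3(BJ)/def2-SVP, and the harmonic frequencies are computed there too; at 1.0 kcal/mol or less a gap counts as too close to call; the zero of both barriers is the reactant at its lowest located minimum; zero-point-corrected means that the zero-point energy of the harmonic vibrations is added to the electronic energy. The hydrogen member comes to a barrier of 9.8 kcal/mol in electronic energy, the methoxycarbonyloxy member to one of 8.5 kcal/mol: the methoxycarbonyloxy member has the lower barrier, by 1.3 kcal/mol. In the zero-point-corrected energy the calculation gives 7.9 kcal/mol for the hydrogen member and 6.7 kcal/mol for the methoxycarbonyloxy member; the gap is 1.2 kcal/mol, and the lower barrier is the methoxycarbonyloxy member's. Going from electronic energy to the zero-point-corrected energy, the barrier of the hydrogen member moves by -1.9 kcal/mol, that of the methoxycarbonyloxy member by -1.8 kcal/mol; the methoxycarbonyloxy member's barrier less the hydrogen member's makes a gap of -1.3 kcal/mol before the change and of -1.2 kcal/mol after, a move of 0.1 kcal/mol. With 416 pairs of 385 reactions of this class counted, the median size of a barrier's move is 1.9 kcal/mol, that of a gap's move 0.1 kcal/mol; 0.1 kcal/mol or less is the move of eight gaps in ten; of the 71 pairs with a called gap in electronic energy the order is the same in the zero-point-corrected energy for 59, the other way round for none and too close to call for 12; this pair is among those counted. Should a further pair of this class come up, the gap in electronic energy carries over to the zero-point-corrected energy as it is, within 0.1 kcal/mol in eight cases of ten; against a gap's 0.1 kcal/mol, a barrier's own median move is 1.9 kcal/mol: twice as much or more; these numbers leave aside how near the harmonic treatment comes to the truth. Here the gap moves by 0.1 kcal/mol, which is within the allowance of 0.1 kcal/mol; and the order stands: the lower barrier is the methoxycarbonyloxy member's in electronic energy and in the zero-point-corrected energy.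

How often such an estimate holds was counted on some computed cases of the class; for further cases it may hold less often.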